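`N[N:4]1[C:3](=O)[CH2:5][CH2:2]1`

A: Four atoms carry all the change: N4, C3, C5 and C2. In `N[N:4]1[C:3](=O)[CH2:5][CH2:2]1` they are the four-membered ring itself, with the carbonyl oxygen on C3 and an amino group on N4.

B: And the products?

A: `[CH2:2]=[N:4]N` and `[CH2:5]=[C:3]=O`. The ring has to come apart across two opposite sides. C2-C5 breaks, and N4-C3 breaks. The two sides that stay are kept in the fragments: C2-N4 rises to a double bond, and C5-C3 rises to a double bond.

B: So two single bonds are given up and two double bonds appear. What does the saddle point look like?

A: At the saddle point the reacting atoms form a ring of four atoms, and its geometry was optimised at B3LYP-D3(BJ)/def2-SVP, as were the minima on either side.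

B: Then my questions are these. How high is the climb from the reactant minimum? How does the answer depend on the level that evaluates those structures? Before any energy, state your convention.

A: Throughout, energies are given in electronic energy at B3LYP-D3(BJ)/def2-SVP in the gas phase, unless something else is named, and a barrier is counted from the minimum at the reactant end of the path. For the ring opening the calculation finds a 67.5 kcal/mol barrier in electronic energy above the minimum at the reactant end of the path at B3LYP-D3(BJ)/def2-SVP in the gas phase.

B: And where do the two fragments end up against the ring?

A: The product end lies at a 28.1 kcal/mol reaction energy in electronic energy between the minima at the two ends of the path at B3LYP-D3(BJ)/def2-SVP in the gas phase.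

B: Now take away the dispersion term and keep the basis set.

A: A single point on the same structures yields a 68.2 kcal/mol barrier in electronic energy above the minimum at the reactant end of the path at B3LYP/def2-SVP//B3LYP-D3(BJ)/def2-SVP in the gas phase. As for the shift, going from B3LYP-D3(BJ)/def2-SVP to B3LYP/def2-SVP//B3LYP-D3(BJ)/def2-SVP, in electronic energy in the gas phase, moves the barrier, counted from the minimum at the reactant end of the path, by 0.7 kcal/mol, which counts as about the same. The same level has a 27.1 kcal/mol reaction energy in electronic energy between the minima at the two ends of the path at B3LYP/def2-SVP//B3LYP-D3(BJ)/def2-SVP in the gas phase.

B: That leaves the third level, which differs in both functional and basis set. What does it return for the climb?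

A: Here the single points come to a 71.3 kcal/mol barrier in electronic energy above the minimum at the reactant end of the path at ωB97M-V/def2-TZVP//B3LYP-D3(BJ)/def2-SVP in the gas phase.

B: And its reaction energy?

A: For the two fragments it has a 29.1 kcal/mol reaction energy in electronic energy between the minima at the two ends of the path at ωB97M-V/def2-TZVP//B3LYP-D3(BJ)/def2-SVP in the gas phase.

B: Set that barrier against the one from the geometry's own level.

A: In the comparison, going from B3LYP-D3(BJ)/def2-SVP to ωB97M-V/def2-TZVP//B3LYP-D3(BJ)/def2-SVP, in electronic energy in the gas phase, raises the barrier, counted from the minimum at the reactant end of the path, by 3.8 kcal/mol.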